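A forecaster working blind had the drawn structures, the bonds that change, the level of theory and the medium in front of it, and no number from the calculation. The reaction as drawn is `N#CC[N:6]=[N+:7]=[N-:4].CC(C)(C)C[C:5]#[CH:3]>>CC(C)(C)C[c:5]1[n:4][n:7][n:6](CC#N)[cH:3]1`. The step drawn here, read from left to right, is a 1,3-dipolar cycloaddition of an azide to an alkyne. Partner A is `N#CC[N:6]=[N+:7]=[N-:4]`, which bears N4, N6 and N7, and partner B is `[CH:3]#[C:5]CC(C)(C)C`, which bears C3 and C5.

Reading the labels along the chain of partner A, N6 bears the cyanomethyl group, N7 is the central nitrogen and N4 is the terminal one. In partner B, C3 carries a hydrogen and C5 carries the neopentyl group. Two bonds form, N6-C3 and N4-C5, so the neopentyl group ends up on the carbon joined to N4. The product holds a five-membered ring of three nitrogens and two carbons.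

The forecaster reasoned that the barrier should come from bending, with azide and alkyne both forced away from linearity before the new bonds could form. It reasoned that neither reactant was activated by conjugation. The forecaster expected N4-C5 to be the shorter forming bond because it joined what the forecaster mistook for the more nucleophilic nitrogen to the more substituted carbon; an azide's nucleophilic end is in fact the substituted nitrogen, here N6. It thought that N6-C3 should be slightly longer at the terminal carbon. The forecaster concluded that strong exothermicity toward the product should make the transition state early. It expected long forming bonds there and slight distortion of the alkyne triple bond.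

Now the calculation. What follows is electronic energy at ωB97M-V/def2-TZVP on geometries from B3LYP-D3(BJ)/def2-SVP in the gas phase, with each barrier counted from the separated molecules, wherever nothing else is named. The overall step carries a -73.1 kcal/mol reaction energy between the separate, relaxed molecules of the two sides, in electronic energy at ωB97M-V/def2-TZVP//B3LYP-D3(BJ)/def2-SVP in the gas phase. The climb to the saddle point comes out as a 19.4 kcal/mol barrier above the separated molecules, in electronic energy at ωB97M-V/def2-TZVP//B3LYP-D3(BJ)/def2-SVP in the gas phase. The blind forecast of 25.0 kcal/mol for the barrier in electronic energy above the separated molecules at ωB97M-V/def2-TZVP//B3LYP-D3(BJ)/def2-SVP in the gas phase proved 5.6 kcal/mol too high.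

The optimised saddle structure has an N6-C3 distance of 2.21 Å at the transition state. The forecast of 2.25 Å for N6-C3 proved 0.04 Å too long, which counts as a hit. The other new contact shows an N4-C5 distance of 2.18 Å. The forecast of 2.15 Å for N4-C5 proved 0.03 Å too short, which counts as a hit. The finished ring carries an N6-C3 distance of 1.36 Å at the product end of the path and an N4-C5 distance of 1.37 Å.

The separate partners offer two pairings of frontier orbitals. The gap from the HOMO of partner A to the LUMO of partner B at B3LYP-D3(BJ)/def2-SVP, 8.8 eV, is larger than the gap from the HOMO of partner B to the LUMO of partner A at B3LYP-D3(BJ)/def2-SVP, 5.7 eV. Charges are IAO charges and bond orders are Wiberg bond orders in the IAO basis, at B3LYP-D3(BJ)/def2-SVP. Charge crosses between the partners on the way to the saddle point. Partner B has given up 0.05 e of charge at the transition state, and partner A has taken up 0.05 e of charge at the transition state. On the atoms that meet in N6-C3, the starting structures have a charge of -0.29 e on N6 at the reactant end of the path and a charge of -0.25 e on C3. The saddle point has a charge of -0.21 e on N6 at the transition state and a charge of -0.20 e on C3.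

How far have the bonds come? The new contacts stand at N6-C3 with a bond order of 0.27 and N4-C5 with a bond order of 0.29. Inside the partners, the calculation has N7-N4 with a bond order of 2.13 and C3-C5 with a bond order of 2.53. The two forming bonds have made 22% of their change in bond order on average, and at the transition state, N4-C5 and N6-C3 are about equally far along. The path runs in one stage. As for the place of the saddle point along the path, the blind forecast that the transition state would be early holds: the saddle point is early.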